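In `C[N:9]=[N+:3]=[N-:2].COCC[C:5]#[CH:1]>>COCC[c:5]1[n:9](C)[n:3][n:2][cH:1]1`, with no bond to be broken, the two bonds to be made are N9-C5 and N2-C1. The step drawn here, read from left to right, is a 1,3-dipolar cycloaddition of an azide to an alkyne. The azide `C[N:9]=[N+:3]=[N-:2]` is a chain of three nitrogen atoms: N9 carries the methyl group and no formal charge, N3 in the middle carries a formal positive charge, and N2 at the end carries a formal negative charge and no substituent. The alkyne `[CH:1]#[C:5]CCOC` has its triple bond, C5-C1, at the end of the molecule. C1 carries one hydrogen, and C5 carries a two-carbon chain that ends in a methoxy group. The new bond N9-C5 joins the methyl-bearing nitrogen to the chain-bearing carbon, and the new bond N2-C1 joins the end nitrogen to the carbon with the hydrogen. The reacting atoms form a ring of five atoms at the saddle point. The product `COCCc1cnnn1C` is a triazole, with its methyl group and its chain on neighbouring ring atoms. The zero of every barrier is the separated molecules; barriers are told in electronic energy, at B3LYP-D3(BJ)/def2-SVP; the geometries are those optimised in the gas phase, and a solvent model enters by single-point energies on them. This step has a barrier of 15.9 kcal/mol in the gas phase and one of 16.9 kcal/mol in a conductor-like polarizable continuum model of toluene: a change of +1.0 kcal/mol. In the class as counted, 486 steps, a median shift of +1.1 kcal/mol is found, and a span of +0.6 kcal/mol to +1.7 kcal/mol for eight of ten; this step is one of the counted; it lies within that span. If a further step of this class is in question, the barrier in the gas phase plus 1.1 kcal/mol serves as the estimate of the one in the conductor-like model of toluene; the margin on that is 0.6 kcal/mol, the span's greatest distance from the median; that margin is on the change of medium alone; the margin of this class is larger than half of its median shift (0.6 kcal/mol against 1.1 kcal/mol): in eight of ten counted steps the barrier shifts the same way, by +0.6 kcal/mol at one end and +1.7 kcal/mol at the other. Worked through for this step, 15.9 kcal/mol plus 1.1 kcal/mol equals 17.0 kcal/mol, beside 16.9 kcal/mol computed in the conductor-like model of toluene; the gap, 0.1 kcal/mol, lies inside the margin; the barrier in the gas phase, left as it is, lies 1.0 kcal/mol from the value computed in the conductor-like model of toluene.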